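Bonds to make and break in `C[C:3]1=[CH:8][CH2:6][CH:1]=[C:7](Br)[CH2:11]1>>C[c:3]1[cH:8][cH:6][cH:1][c:7](Br)[cH:11]1.[H][H]`: H6-H11 forms, while H6-C6 and C11-H11 break. The step drawn here, read from left to right, is a loss of dihydrogen from a cyclohexa-1,4-diene to an arene. The reactant is a six-membered carbon ring, running C3, C8, C6, C1, C7, C11, with double bonds drawn at C8-C3 and C7-C1. C6 and C11 are its two methylene carbons, opposite each other in the ring. C6 carries H6 and a second hydrogen, and its ring neighbours C8 and C1 bear one hydrogen each. C11 carries H11 and a second hydrogen, and its ring neighbours are C3, which bears the methyl group, and C7, which bears the bromine. One hydrogen leaves each methylene carbon, and the pair H6 and H11 is the dihydrogen product. In the arene, C6 and C11 bear one hydrogen each, C6-C8, C6-C1, C3-C11 and C11-C7 gain double-bond character, and the drawn double bonds at C8-C3 and C7-C1 become arene ring bonds. The two barriers are taken from the reactant at its lowest located minimum; one level serves throughout, B3LYP-D3(BJ)/def2-SVP, for geometries and harmonic frequencies too; free energies are for an ideal gas at 1 atm, 298.15 K; in this class one molecule passes through the saddle point. The Gibbs free energy of activation is the electronic barrier plus the changes in zero-point energy and thermal enthalpy, plus the entropy term, which is minus the temperature times the change in entropy. This step's barrier goes from 48.9 kcal/mol in electronic energy to 44.7 kcal/mol in free energy: by -4.2 kcal/mol. In the 107 steps counted for this class the median correction is -4.0 kcal/mol, four in five from -4.4 kcal/mol to -3.6 kcal/mol; this step's correction lies inside that range. A margin of 0.4 kcal/mol around the electronic barrier less 4.0 kcal/mol took in at least four in five of these steps: keep it for a further step. 48.9 kcal/mol less 4.0 kcal/mol leaves 44.9 kcal/mol; computed: 44.7 kcal/mol; the gap, 0.2 kcal/mol, lies inside the margin.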